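Which bonds have to be made and broken to get from the left side to the right side of `CC[C@H:1]1[CH:7]=[CH:4][O:8]1>>CC/[CH:1]=[CH:7]/[CH:4]=[O:8]`?

O8-C1 breaks, and it is the one bond in this step that does; no bond forms between two atoms that were unbonded. As drawn, from left to right, this step is a four-electron ring opening of a 2H-oxete.

Take the reactant atom by atom. Its ring has four members, C1, C7, C4 and O8 in that order, and O8 is bonded back to C1. C1 is the saturated ring carbon: it carries the ethyl group and one hydrogen, and it is a stereocentre as drawn. C7 and C4 each carry one hydrogen and are joined by the ring's double bond, C4-C7. O8 is the ring oxygen, bound to C4 and to C1, and it carries nothing else. The ethyl group is the one substituent on the ring. All four ring atoms are reacting atoms, and the two carbons of the ethyl group stand outside them: no bond of theirs changes.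

Now the changes along the chain that remains once the ring is open. C4-C7 drops to a single bond. C7-C1 rises to a double bond. O8-C4 rises to a double bond. The product is an open-chain unsaturated aldehyde: C4 is the aldehyde carbon with O8 as the terminal oxygen, and the two double bonds stand on either side of C4-C7. C1 now bears the ethyl group and one hydrogen as an alkene carbon, its stereocentre is gone, and the new double bond is drawn with the ethyl group and C4 on opposite sides.

In this class one molecule passes through the saddle point; level, geometries and harmonic frequencies: B3LYP-D3(BJ)/def2-SVP, gas phase; both barriers count from the reactant at its lowest located minimum.

Vibrations keep half a quantum each even at absolute zero: the zero-point energy; its change on the way to the saddle point goes into the barrier.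

The barrier goes from 23.3 kcal/mol in electronic energy to 21.3 kcal/mol with zero-point energy: by -2.0 kcal/mol.

Over 212 counted reactions of the class: a median of -1.8 kcal/mol, -2.0 kcal/mol to -1.3 kcal/mol for four in five.

A margin of 0.5 kcal/mol around the electronic barrier less 1.8 kcal/mol took in at least four in five of these reactions: keep it for a further reaction.

Here: 23.3 kcal/mol less 1.8 kcal/mol leaves 21.5 kcal/mol, against 21.3 kcal/mol computed: 0.2 kcal/mol apart, inside the margin.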